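`Cl/[CH:1]=[CH:2]/[CH:9]=[CH2:3].COC(=O)[C:8](F)=[CH2:7]`

The diene `[CH2:3]=[CH:9]/[CH:2]=[CH:1]/Cl` is common to all four members of this series, and its two ends differ as drawn: C1 carries a chlorine atom, while C3 is a bare methylene end. The alkene partner is a methyl ester whose two ends differ as well. C7 is a methylene end, and C8 carries the ester group and the group that varies. That group is a fluorine atom in `C=C(F)C(=O)OC`, a chlorine atom in `C=C(Cl)C(=O)OC`, a hydroxymethyl group in `C=C(CO)C(=O)OC` and a bromine atom in `C=C(Br)C(=O)OC`. In every member, then, the varied group stands directly on a reacting atom.

The change itself can be read from the fluoro member: `Cl/[CH:1]=[CH:2]/[CH:9]=[CH2:3].COC(=O)[C:8](F)=[CH2:7]>>COC(=O)[C@@:8]1(F)[C@H:1](Cl)[CH:2]=[CH:9][CH2:3][CH2:7]1`. Two bonds form in each reaction. C3-C7 joins the two methylene ends, and C1-C8 joins the carbon that bears chlorine to the carbon that bears the varied group. C9-C2 rises to a double bond, while C3-C9, C2-C1 and C7-C8 each drop to a single bond. At the transition state the reacting atoms form a ring of six atoms in each member. The product of the fluoro member, `COC(=O)[C@:8]1(F)[CH2:7][CH2:3][CH:9]=[CH:2][C@H:1]1Cl`, holds a ring of six carbons in which C8 and C1 are neighbours, each with its own substituents.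

As drawn, the members fall into two groups. In the fluoro, chloro and bromo members a halogen atom is bonded directly to C8. In the hydroxymethyl member C8 is bonded to a carbon, and the hydroxyl oxygen stands on that carbon. The diene and the ester group are the same in all four, and the comparison therefore comes down to this one position.

From the structures alone one would expect the ordering to rest on what the group on C8 does to the alkene as an acceptor of electrons. The forecaster reasoned that the cycloaddition would go faster the better the alkene accepted electrons from the diene. It thought that bromine and chlorine would pull the empty orbital of the alkene down and would polarise its double bond. The forecaster judged that the polarisable bromine would meet the approaching diene more softly than chlorine. The forecaster expected that the bromo member would carry the lowest barrier, and that the chloro member would stand just above it. Fluorine was thought to withdraw strongly by induction, but its lone pairs would donate back into the double bond and would largely cancel the gain. The forecaster expected that the fluoro member would come third. The forecaster argued that the hydroxymethyl group would act as a weak alkyl donor and would raise the empty orbital of the alkene. It expected that this member would carry the highest barrier.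

The question now is how high the four barriers stand. Barriers are counted from the separated molecules; unless something else is named they are given in electronic energy, in the gas phase, at ωB97M-V/def2-TZVP//B3LYP-D3(BJ)/def2-SVP. The blind forecast that the barriers would rise in the order the bromo member, the chloro member, the fluoro member and the hydroxymethyl member does not hold: in rising order of the barrier in electronic energy above the separated molecules at ωB97M-V/def2-TZVP//B3LYP-D3(BJ)/def2-SVP in the gas phase: the bromo member, 15.9 kcal/mol, and the chloro member, 16.4 kcal/mol, and the hydroxymethyl member, 16.8 kcal/mol, about the same; the fluoro member, 18.3 kcal/mol. The series as a whole covers a range of 2.4 kcal/mol between the lowest and the highest value of the barrier in electronic energy above the separated molecules at ωB97M-V/def2-TZVP//B3LYP-D3(BJ)/def2-SVP in the gas phase in the series. With the energies from the geometry optimisation itself, the calculation gives a range of 2.9 kcal/mol between the lowest and the highest value of the barrier in electronic energy above the separated molecules at B3LYP-D3(BJ)/def2-SVP in the gas phase in the series.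

Which other quantity changes from member to member along with the barrier? The reaction energy is one candidate, and for it the calculation finds the following sequence of the members: in rising order of the reaction energy in electronic energy between the separate, relaxed molecules of the two sides at ωB97M-V/def2-TZVP//B3LYP-D3(BJ)/def2-SVP in the gas phase: the bromo member, -48.4 kcal/mol, and the chloro member, -47.6 kcal/mol, and the hydroxymethyl member, -47.6 kcal/mol, and the fluoro member, -47.4 kcal/mol, about the same.

What of the geometry of the saddle point, taken one forming bond at a time? For the bond between the two methylene ends, the optimised structures place the members in rising order of the length of C3-C7 at the transition state: the bromo member, 2.01 Å, and the chloro member, 2.01 Å, about the same; the fluoro member, 2.05 Å, and the hydroxymethyl member, 2.08 Å, about the same. The other forming bond ends on the carbon that carries the varied group, and there the structures place them in rising order of the length of C1-C8 at the transition state: the hydroxymethyl member, 2.50 Å, and the fluoro member, 2.51 Å, about the same; the chloro member, 2.62 Å, and the bromo member, 2.64 Å, about the same.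

Length is one measure of a forming bond, and its bond order is another. Here by bond order is meant the Wiberg bond order in the IAO basis, at B3LYP-D3(BJ)/def2-SVP. On that measure, the transition state is early in all four members. For the fluoro and hydroxymethyl members, on average the two forming bonds stand at 34% of their change in bond order at the transition state of the fluoro member, and on average the two forming bonds stand at 34% of their change in bond order at the transition state of the hydroxymethyl member. For the two heavier halogens, on average the two forming bonds stand at 34% of their change in bond order at the transition state of the chloro member, and on average the two forming bonds stand at 34% of their change in bond order at the transition state of the bromo member.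

How do the two forming bonds stand relative to each other within one member? In the fluoro case, at the transition state of the fluoro member, C3-C7 is further along than C1-C8. The member with a carbon on C8 gives this picture: at the transition state of the hydroxymethyl member, C3-C7 is further along than C1-C8. Among the members with the heavier halogens, C3-C7 is further along than C1-C8 at the transition state of the chloro member, and at the transition state of the bromo member, C3-C7 is further along than C1-C8.

One quantity remains, which is how evenly the two bonds change, and for it the calculation places the members in rising order of the synchronicity at the transition state: the bromo member, 0.57, and the chloro member, 0.58, about the same; the fluoro member, 0.66, and the hydroxymethyl member, 0.69, about the same.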